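How high is the barrier when this carbene adds to the ring alkene, and where on the path does the transition state lie?

Good question, and the place to begin is the drawing, so let us read it slowly. The reaction as drawn is `F[C:7]F.FC(F)(F)[C:2]1=[CH:9]CCCC1>>FC(F)(F)[C@:2]12CCCC[C@H:9]1[C:7]2(F)F`. On the left, C7 is the carbene carbon, and it carries two fluorine atoms and nothing else. Its partner `FC(F)(F)[C:2]1=[CH:9]CCCC1` is a six-membered ring with one double bond and four methylene groups. That double bond joins C2 and C9. C2 carries the trifluoromethyl group and has no hydrogen; its other neighbour is a ring methylene. C9 carries one hydrogen, and it too has a ring methylene beside it. The two ends of the double bond therefore differ: a trifluoromethyl group on one, a hydrogen on the other.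

As drawn, from left to right, this step is an addition of a singlet carbene to an alkene (cyclopropanation).

Reading across the arrow, no atom leaves: everything on the left appears on the right. Two bonds form, C7-C2 and C7-C9, and C2-C9 drops to a single bond. C2 keeps its trifluoromethyl group, C9 keeps its hydrogen, and C7 keeps both fluorine atoms. The drawn product has a three-membered ring fused to the six-membered one. What the drawing leaves open is the height of the barrier and the place of the transition state on the path, and for those we need the calculation.

For all that comes, the level is B3LYP-D3(BJ)/def2-SVP in the gas phase, the energies are given in electronic energy and a barrier is counted from the complex of the two partners, unless something else is named, and the bond orders are of Wiberg's kind, in the IAO basis.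

Now look at C7 and its distances to C2 and C9. 25% into the stretch of the path in which the bonds change, the electronic energy at B3LYP-D3(BJ)/def2-SVP in the gas phase stands at 4.8 kcal/mol above the complex of the two partners; C7-C2 is 2.66 Å long (bond order 0.19), C7-C9 is 2.20 Å long (0.24).

Where does the transition state lie? 39% of the stretch of the path in which the bonds change lies before the transition state.

How high does it stand? The calculation gives a 6.6 kcal/mol barrier at B3LYP-D3(BJ)/def2-SVP in the gas phase, in electronic energy, above the complex of the two partners. Beside it stands a 13.1 kcal/mol barrier at ωB97M-V/def2-TZVP//B3LYP-D3(BJ)/def2-SVP in the gas phase, in electronic energy, above the complex of the two partners.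

How far have the bond changes come at that saddle point? Judged by how far the bond changes have come at the transition state, 40% on average (under 40% early, over 60% late), the transition state is central; the per cent of the stretch says where it lies on the way, which is another measure. Along the path the bonds change in one stage.

Now look again at C7-C2 and C7-C9. 74% into the stretch of the path in which the bonds change, the electronic energy at B3LYP-D3(BJ)/def2-SVP in the gas phase stands at 5.0 kcal/mol below the complex of the two partners; C7-C2 is 2.13 Å long (bond order 0.62), C7-C9 is 1.51 Å long (0.97).

At 74% of that stretch the path is not yet at its end: the energy there lies 41.9 kcal/mol above the minimum at the product end of the path. The step as a whole has a reaction energy of -46.9 kcal/mol at B3LYP-D3(BJ)/def2-SVP in the gas phase, in electronic energy, between the minima at the two ends of the path.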